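Let us begin with what the forecaster can see: two structures, the bonds that change, the level, the medium and the question asked. It sees nothing of the calculation, neither an energy nor a distance. We write the step on the board as `C1C[N+:2]([O-:7])=[CH:3]C1.FC(F)[C:5]#[CH:6]>>FC(F)[C:5]1=[CH:6][O:7][N:2]2CCC[C@@H:3]21`. As drawn, from left to right, this step is a 1,3-dipolar cycloaddition of a nitrone to an alkyne. Partner A is `[O-:7][N+:2]1=[CH:3]CCC1`, which bears N2, C3 and O7, and partner B is `[CH:6]#[C:5]C(F)F`, which bears C5 and C6.

Let us read the drawing together. Partner A is a ring of five atoms, with O7 on N2 and a double bond from N2 to C3. N2 carries a formal plus charge and O7 a formal minus charge. Partner B is a terminal alkyne: C6 bears a hydrogen and C5 bears the difluoromethyl group. Two bonds form, C3-C5 and O7-C6, and they close a new ring of five atoms through N2. C3-N2 drops to a single bond, and C5-C6 goes from a triple to a double bond as drawn.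

What should a mind make of this from the structures alone? The forecaster reasoned that the difluoromethyl group should pull on the alkyne and lower its empty orbital. The forecaster argued that an electron-poor alkyne and a locked cyclic nitrone should ease the climb. The forecaster thought that the oxygen would carry the largest donor coefficient of the nitrone, and that the oxygen-carbon distance should be the shorter of the two. The forecaster assumed that bonds to a triple bond would form at long distances. The forecaster concluded that the transition state should keep the character of the alkyne and be early.

Now we turn to the calculation. It locates a saddle point with a single imaginary frequency of 392i cm-1, and the path has a single stage. Let us look at the motion in that mode: C3-C5 makes up 55% of the stretching of the two forming bonds in the imaginary mode, and O7-C6 makes up 45% of the stretching of the two forming bonds in the imaginary mode.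

We take the new carbon-carbon bond on its own now. The optimised structures give a C3-C5 distance of 1.51 Å at the product end of the path and a C3-C5 distance of 2.23 Å at the transition state. The forecast of 2.32 Å for C3-C5 came out 0.09 Å too long, which counts as a hit. Moving over to the oxygen, the same structures give an O7-C6 distance of 1.34 Å at the product end of the path and an O7-C6 distance of 2.03 Å at the transition state. The forecast of 2.18 Å for O7-C6 came out 0.15 Å too long, which counts as a hit.

How far have the bonds come? The charges are IAO charges and the bond orders are of Wiberg's kind, in the IAO basis, at B3LYP-D3(BJ)/def2-SVP. The bonds of the two partners show a bond order of 1.38 for C3-N2 at the transition state, a bond order of 2.46 for C5-C6 and a bond order of 1.23 for O7-N2. The two new contacts show a bond order of 0.31 for C3-C5 and a bond order of 0.36 for O7-C6. In terms of progress, C3-C5 has covered 31% of the way to its product bond order, and O7-C6 has covered 30% of the way to its product bond order. The two forming bonds have made 31% of their change in bond order on average. At the transition state, C3-C5 and O7-C6 are about equally far along. The blind forecast that the transition state would be early holds: the transition state is early.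

The height of the step comes next, and with it the convention for our energies: the level is PBE0-D3(BJ)/def2-TZVP//B3LYP-D3(BJ)/def2-SVP in the gas phase, the energies are given in electronic energy and a barrier is counted from the complex of the two partners, unless something else is named. Bending the two partners has a price, and the electronic distortion energy of partner B at B3LYP-D3(BJ)/def2-SVP in the gas phase, 10.7 kcal/mol, is smaller than that of partner A, 11.9 kcal/mol. Against that price stands an electronic interaction energy of -21.9 kcal/mol between the two distorted partners at the transition state at B3LYP-D3(BJ)/def2-SVP in the gas phase. For the step as a whole we have a -50.9 kcal/mol reaction energy at PBE0-D3(BJ)/def2-TZVP//B3LYP-D3(BJ)/def2-SVP in the gas phase, in electronic energy, between the minima at the two ends of the path.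

That leaves the climb itself, and we write it on the board for several methods, one beneath the other. With the saddle point and the minima on both sides kept as optimised at B3LYP-D3(BJ)/def2-SVP, the barrier in electronic energy above the complex of the two partners in the gas phase comes to 11.2 kcal/mol at B3LYP-D3(BJ)/def2-SVP, 14.0 kcal/mol at M06-2X/6-311+G(d,p), 12.6 kcal/mol at ωB97X-D/def2-SVP, 15.7 kcal/mol at ωB97X-D/def2-TZVP and 11.4 kcal/mol at PBE0-D3(BJ)/def2-TZVP. The blind forecast of 14.5 kcal/mol for the barrier in electronic energy above the complex of the two partners at PBE0-D3(BJ)/def2-TZVP//B3LYP-D3(BJ)/def2-SVP in the gas phase came out 3.1 kcal/mol too high.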